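`C[C@H]1[C@H]([N+](=O)[O-])[C@@:8]2(C)[N:3]=[N:2][C@@H:5]1[N:4]=[N:9]2`

Two bonds have to break, C8-N9 and N4-C5, and the step is drawn as `C[C@H]1[C@H]([N+](=O)[O-])[C@@:8]2(C)[N:3]=[N:2][C@@H:5]1[N:4]=[N:9]2>>C[C@H]1[C@H]([N+](=O)[O-])[C:8](C)=[N:3][N:2]=[CH:5]1.[N:4]#[N:9]`. As drawn, from left to right, this step is a retro-Diels-Alder loss of dinitrogen from the bridged adduct of an azine and an alkene or allene.

The starting material is a cage with two bridgehead carbons, C8 and C5, joined by three bridges of two atoms each. Two of the bridges are nitrogen pairs, each drawn with a double bond: N3 and N2 in one, N9 and N4 in the other. N3 and N9 are bonded to C8, while N2 and N4 are bonded to C5. The third bridge is a pair of saturated carbons: the one bonded to C8 carries the nitro group, and the one bonded to C5 carries a methyl group. C8 itself carries a methyl group, and C5 carries a hydrogen.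

The product side has two molecules. N4 and N9 end up as dinitrogen, and N9-N4 rises to a triple bond. The other product is a single six-membered ring, with the chain C8, N3, N2, C5 closed by the two saturated carbons. In that ring, C8-N3 rises to a double bond, C5-N2 rises to a double bond, and N2-N3 drops to a single bond. Every bond on the product side joins atoms already joined in the starting material.

In this class one molecule becomes two; the level is B3LYP-D3(BJ)/def2-SVP in the gas phase, for geometries and harmonic frequencies too; the two reaction energies told here are taken between the separate, relaxed molecules of the two sides, as the product side's energy less the reactant side's; 298.15 K, every species an ideal gas at 1 atm. The correction of this step is -15.0 kcal/mol: its reaction energy is -34.3 kcal/mol in electronic energy and -49.3 kcal/mol in free energy. The entropy term alone comes to -12.8 kcal/mol: two molecules move and turn freely where one did, and what was vibration is now free motion; zero-point energy and thermal enthalpy make up the other -2.2 kcal/mol of the correction. Over all 8,144 computed steps in which one molecule becomes two, whatever their class, none larger than 24 non-hydrogen atoms, the correction has a median of -15.1 kcal/mol, and four in five lie between -17.1 kcal/mol and -13.3 kcal/mol; without a class to go by, the estimate is the electronic reaction energy less 15.1 kcal/mol, give or take 2.0 kcal/mol. The margin is too narrow for some kinds of splitting, though, which take off about 18 kcal/mol. Narrowed to this class (538 counted steps) the median correction is -15.3 kcal/mol and four in five fall between -15.8 kcal/mol and -14.9 kcal/mol; this step lies inside that range. To estimate the reaction energy in free energy of a further step of this class, take 15.3 kcal/mol off its electronic reaction energy and allow 0.5 kcal/mol, as far as that range reaches from the median; the two margins come from how far the corrections scatter; the error of the level itself is in neither. This step by the coarser rule: -49.4 kcal/mol, against -49.3 kcal/mol from the calculation, a gap of 0.1 kcal/mol, inside that rule's margin of 2.0 kcal/mol. With the class known, -34.3 kcal/mol less 15.3 kcal/mol comes to -49.6 kcal/mol, which leaves 0.3 kcal/mol to the computed -49.3 kcal/mol, inside the class's margin of 0.5 kcal/mol; the nearer estimate is the coarser one.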